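The forecaster worked from the drawn structures, the list of bonds that change, the level and the medium. It could see what is bonded to what, but it could see no energy, no length and no charge from the calculation. What lay in front of it was this: `C/[N:4]=[N+:1](\C)[N-:5]c1cccc(F)c1.[CH:7]#[CH:2]>>C[N:4]1[N:1](C)[N:5](c2cccc(F)c2)[CH:2]=[CH:7]1`.

The step drawn here, read from left to right, is a 1,3-dipolar cycloaddition of an azimine to an alkyne.

Partner A is `C/[N:4]=[N+:1](\C)[N-:5]c1cccc(F)c1`, which bears N1, N4 and N5, and partner B is `[CH:7]#[CH:2]`, which bears C2 and C7.

Reading the drawing from the left, N4 carries a methyl group and is double-bonded to N1. N1 carries the second methyl group and the positive formal charge. N5 carries the negative formal charge and a benzene ring with a fluorine in the meta position. Partner B is just two CH carbons joined by a triple bond. Two bonds form, N4-C7 and N5-C2, and a five-membered ring of three nitrogens and two carbons closes. The carbon-carbon triple bond of partner B ends up as a double bond in that ring, and the N4-N1 double bond of partner A ends up as a single bond.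

The forecaster reasoned that an azimine would be a high-energy dipole. It reasoned that the frontier orbitals of this dipole would lie close to those of a plain alkyne, and that this would keep the barrier down. Acetylene itself should be somewhat sluggish, and the aryl group on N5 should take some of the push out of that end.

The forecaster argued that the two ends of the dipole would not behave alike. It reasoned that N5 would still be the richer end in electrons, and that N5-C2 would be the shorter of the two new bonds. N4 should lag slightly, which would leave N4-C7 a little longer.

The forecaster concluded that forming two strong carbon-nitrogen bonds from a reactive dipole would release a lot of energy, and that the transition state would come early as a result. Both forming bonds should still be long at that point, and the ring should be far from closed.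

Now the calculation. The path runs in one stage. One note on the numbers comes before any energy: what follows is electronic energy at ωB97M-V/def2-TZVP on geometries from B3LYP-D3(BJ)/def2-SVP in the gas phase wherever nothing else is named, with each barrier counted from the complex of the two partners.

End to end, the step comes to a -47.1 kcal/mol reaction energy in electronic energy between the minima at the two ends of the path at ωB97M-V/def2-TZVP//B3LYP-D3(BJ)/def2-SVP in the gas phase.

Next comes the climb. A first figure is a barrier of 12.7 kcal/mol in electronic energy above the separated molecules at B3LYP-D3(BJ)/def2-SVP in the gas phase.

The figure for the step itself is a barrier of 19.8 kcal/mol in electronic energy above the complex of the two partners at ωB97M-V/def2-TZVP//B3LYP-D3(BJ)/def2-SVP in the gas phase.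

The blind forecast of 13.0 kcal/mol for the barrier in electronic energy above the complex of the two partners at ωB97M-V/def2-TZVP//B3LYP-D3(BJ)/def2-SVP in the gas phase was 6.8 kcal/mol too low.

At the transition state the reacting atoms form a ring of five atoms. What about the two forming bonds themselves? The product carries an N4-C7 distance of 1.40 Å at the product end of the path, and the calculated transition state carries an N4-C7 distance of 2.04 Å at the transition state.

The forecast of 2.30 Å for N4-C7 was 0.26 Å too long.

On the other new bond, the product has an N5-C2 distance of 1.44 Å at the product end of the path, and the transition state has an N5-C2 distance of 2.24 Å at the transition state.

The forecast of 2.24 Å for N5-C2 was exactly right, which counts as a hit.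

Side by side, N5-C2 at the transition state, 2.24 Å, is longer than N4-C7, 2.04 Å. The forecast that N5-C2 would be the shorter forming bond does not hold.

Reshaping the two molecules for this point has its price: the electronic distortion energy of partner B at B3LYP-D3(BJ)/def2-SVP in the gas phase, 9.3 kcal/mol, is smaller than that of partner A, 15.0 kcal/mol.

Against that price stands an electronic interaction energy of -11.7 kcal/mol between the two distorted partners at the transition state at B3LYP-D3(BJ)/def2-SVP in the gas phase.

Bond orders give a second view of the same structure. By bond order is meant the Wiberg bond order in the IAO basis, by charge the IAO charge, at B3LYP-D3(BJ)/def2-SVP.

The two new bonds show a bond order of 0.39 for N4-C7 at the transition state and a bond order of 0.29 for N5-C2.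

The bonds already present in the two partners stand at a bond order of 1.28 for N4-N1, a bond order of 1.28 for N1-N5 and a bond order of 2.53 for C7-C2.

How far has each new bond come? N4-C7 has made 35% of its change in bond order, and N5-C2 has made 29% of its change in bond order.

The two forming bonds have made 32% of their change in bond order on average, and the calculation adds a synchronicity of 0.90 at the transition state.

That leaves the look of the transition state as a whole. The blind forecast that the transition state would be early holds: this is an early transition state.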